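Start with the starting material, `C[S@:2](=O)[O:7][CH2:3][C:1]#[C:4]c1cccc(C#N)c1`. Sulfur S2 carries a methyl group, a terminal oxygen and O7. O7 links it to the methylene carbon C3, and C3 is bonded to C1 of the alkyne. The far alkyne carbon, C4, carries a benzene ring with a cyano group in the meta position. As drawn, the whole change is `C[S@:2](=O)[O:7][CH2:3][C:1]#[C:4]c1cccc(C#N)c1>>C[S@:2](=O)(=[O:7])[C:4](c1cccc(C#N)c1)=[C:1]=[CH2:3]`.

Reading across that arrow, C4-S2 forms and C3-O7 breaks. C1-C3 rises to a double bond, and so does O7-S2. C4-C1 goes from triple to double. The methyl group, the terminal oxygen and the aryl ring keep their places on S2 and C4. S2, O7, C3, C1 and C4 make up a ring of five atoms at the transition state.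

As drawn, from left to right, this step is a [2,3] rearrangement of a propargyl sulfinate to an allenyl sulfone.

How high is the barrier to this step? What number belongs to it once zero-point energy, enthalpy and free energy come into the count? What happens when the same structures go to other methods, and when a solvent surrounds them?

Energies are given in electronic energy at ωB97M-V/def2-TZVP//B3LYP-D3(BJ)/def2-SVP in the gas phase, unless something else is named, and a barrier is counted from the reactant at its lowest located minimum.

Start with the bare electronic energy, where the calculation has a 27.7 kcal/mol barrier in electronic energy above the reactant at its lowest located minimum at ωB97M-V/def2-TZVP//B3LYP-D3(BJ)/def2-SVP in the gas phase. Next along the line comes a 27.1 kcal/mol barrier in electronic energy with zero-point energy above the reactant at its lowest located minimum at ωB97M-V/def2-TZVP//B3LYP-D3(BJ)/def2-SVP in the gas phase. Enthalpy is the next stop, with a 26.4 kcal/mol barrier in enthalpy above the reactant at its lowest located minimum at ωB97M-V/def2-TZVP//B3LYP-D3(BJ)/def2-SVP in the gas phase. Free energy then brings a 30.9 kcal/mol barrier in free energy (harmonic, 1 atm) above the reactant at its lowest located minimum at ωB97M-V/def2-TZVP//B3LYP-D3(BJ)/def2-SVP in the gas phase. A change in the handling of the low modes brings a 29.1 kcal/mol barrier in free energy (low modes after Grimme, 1 atm) above the reactant at its lowest located minimum at ωB97M-V/def2-TZVP//B3LYP-D3(BJ)/def2-SVP in the gas phase.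

The standard state of a free energy for dissolved species is the fixed concentration at which each species is counted.

Put on that footing, the harmonic figure is a 30.9 kcal/mol barrier in free energy (harmonic, 1 M) above the reactant at its lowest located minimum at ωB97M-V/def2-TZVP//B3LYP-D3(BJ)/def2-SVP in the gas phase. The treatment of the low modes on that footing comes to a 29.1 kcal/mol barrier in free energy (low modes after Grimme, 1 M) above the reactant at its lowest located minimum at ωB97M-V/def2-TZVP//B3LYP-D3(BJ)/def2-SVP in the gas phase.

Now keep the structures and change the method: one set of structures, the saddle point and the minima on both sides as optimised at B3LYP-D3(BJ)/def2-SVP, gives a barrier in electronic energy above the reactant at its lowest located minimum in the gas phase of 33.3 kcal/mol at B3LYP-D3(BJ)/def2-SVP, 34.8 kcal/mol at M06-2X/6-31G(d), 33.7 kcal/mol at ωB97X-D/6-311+G(d,p), 34.1 kcal/mol at ωB97X-D/def2-SVP and 27.7 kcal/mol at ωB97M-V/def2-TZVP. Take the other methods one at a time. Set against B3LYP-D3(BJ)/def2-SVP, M06-2X/6-31G(d)//B3LYP-D3(BJ)/def2-SVP raises the barrier, counted from the reactant at its lowest located minimum, by 1.5 kcal/mol, both in electronic energy in the gas phase. For the first of the two remaining methods, set against B3LYP-D3(BJ)/def2-SVP, ωB97X-D/6-311+G(d,p)//B3LYP-D3(BJ)/def2-SVP moves the barrier, counted from the reactant at its lowest located minimum, by 0.4 kcal/mol, which counts as about the same, both in electronic energy in the gas phase. For the second, set against B3LYP-D3(BJ)/def2-SVP, ωB97X-D/def2-SVP//B3LYP-D3(BJ)/def2-SVP moves the barrier, counted from the reactant at its lowest located minimum, by 0.8 kcal/mol, which counts as about the same, both in electronic energy in the gas phase.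

Last comes the surrounding medium, one solvent and two models at a time. At B3LYP-D3(BJ)/def2-SVP, in electronic energy, a conductor-like polarizable continuum model of toluene in place of the gas phase lowers the barrier, counted from the reactant at its lowest located minimum, by 1.5 kcal/mol. With the second model of that solvent, at B3LYP-D3(BJ)/def2-SVP, in electronic energy, the SMD (solvation model based on density) continuum model of toluene in place of the gas phase moves the barrier, counted from the reactant at its lowest located minimum, by 0.8 kcal/mol, which counts as about the same. Now the other solvent. At B3LYP-D3(BJ)/def2-SVP, in electronic energy, a conductor-like polarizable continuum model of acetonitrile in place of the gas phase lowers the barrier, counted from the reactant at its lowest located minimum, by 2.8 kcal/mol. With its second model, at B3LYP-D3(BJ)/def2-SVP, in electronic energy, the SMD (solvation model based on density) continuum model of acetonitrile in place of the gas phase lowers the barrier, counted from the reactant at its lowest located minimum, by 3.1 kcal/mol.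

That leaves the sulfone at the end of the path. The step has a reaction energy of 0.8 kcal/mol in electronic energy between the minima at the two ends of the path at B3LYP-D3(BJ)/def2-SVP in the gas phase. It also has a reaction energy of -11.3 kcal/mol in electronic energy between the minima at the two ends of the path at ωB97M-V/def2-TZVP//B3LYP-D3(BJ)/def2-SVP in the gas phase.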